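Trust the drawing, and only the drawing, to begin with: `CC(C)[C:7](=[CH2:6])[CH-:2][N+:9]#[C:3]C>>CC(C)[C:7]1=[CH:2][N:9]=[C:3](C)[CH2:6]1`. What sits where? C3 carries a methyl group and is triply bonded to N9, which bears the formal positive charge. C2 bears the formal negative charge and one hydrogen, and it stands between N9 and C7. C7 carries an isopropyl group and is doubly bonded to C6, a methylene end with two hydrogens. So the methyl group sits on one atom of the new bond, and the isopropyl group sits next to the other.

The right-hand structure holds a five-membered ring of four carbons and one nitrogen, and it shows no formal charges. Walk round that ring: C7, C2, N9, C3, C6, and back to C7. The methyl group is still on C3 and the isopropyl group is still on C7. One bond forms, C3-C6, and it closes the ring. C2-C7 rises to a double bond and C7-C6 drops to a single bond. C3-N9 is triple on the left and double on the right.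

As drawn, from left to right, this step is a 1,5-electrocyclisation of a C-vinyl nitrile ylide.

Energies and lengths lie beyond a drawing; they come from the calculation. Any figure needs its terms, and here barriers are counted from the minimum at the reactant end of the path; unless something else is named they are given in electronic energy, in the gas phase, at B3LYP-D3(BJ)/def2-SVP. In the same way, the bond orders are of Wiberg's kind, in the IAO basis.

The bond to check is C3-C6. What length and bond order does it show on the way up? At 24% of the stretch of the path in which the bonds change the electronic energy at B3LYP-D3(BJ)/def2-SVP in the gas phase is 11.8 kcal/mol above the minimum at the reactant end of the path, with C3-C6 at 2.55 Å (bond order 0.24).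

Where does the transition state lie? The transition state lies at 33% of the stretch of the path in which the bonds change.

Does that position tell the whole story of how far the bonds have moved? Judged by how far the bond change has come at the transition state, 25% (under 40% early, over 60% late), the transition state is early; the per cent of the stretch says where it lies on the way, which is another measure.

And how high is this saddle point? The calculation finds a 12.3 kcal/mol barrier in electronic energy above the minimum at the reactant end of the path at B3LYP-D3(BJ)/def2-SVP in the gas phase. Beside it stands a 10.0 kcal/mol barrier in electronic energy above the minimum at the reactant end of the path at ωB97M-V/def2-TZVP//B3LYP-D3(BJ)/def2-SVP in the gas phase.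

Is there any intermediate stop to worry about? The path has a single stage.

Back to C3-C6, then. Where does this bond pass the middle of its change? C3-C6 reaches half of its change at 52% of the stretch of the path in which the bonds change.

What do its length and energy look like once the saddle point lies behind? At 76% of the stretch of the path in which the bonds change the electronic energy at B3LYP-D3(BJ)/def2-SVP in the gas phase is 8.2 kcal/mol below the minimum at the reactant end of the path, with C3-C6 at 1.94 Å (bond order 0.81).

The point at 76% of that stretch is not the path's end: its energy stands 34.6 kcal/mol above the minimum at the product end of the path. For the whole step, the calculation arrives at a reaction energy of -42.8 kcal/mol in electronic energy between the minima at the two ends of the path at B3LYP-D3(BJ)/def2-SVP in the gas phase. On the same geometries the more reliable ωB97M-V/def2-TZVP gives this step a reaction energy of -51.3 kcal/mol.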